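`COC(=O)[C:2](C#N)=[N+:5]=[N-:1].CC(=O)[C:4](C)=[CH2:8]`

Five atoms make up the ring in which the bonds change, C2, N5, N1, C8 and C4, in `COC(=O)[C:2](C#N)=[N+:5]=[N-:1].CC(=O)[C:4](C)=[CH2:8]>>COC(=O)[C@:2]1(C#N)[N:5]=[N:1][CH2:8][C@:4]1(C)C(C)=O`. The left-hand molecule is a diazo compound: C2 is double-bonded to N5, N5 is double-bonded to the terminal nitrogen N1, N5 has the formal plus charge and N1 the formal minus charge. Both substituents of the diazo carbon stand directly on C2: a methyl ester group and a cyano group, leaving C2 with no hydrogen. The right-hand molecule is a ketone carrying an alkene. C4 and C8 are the two alkene carbons. C4 bears a methyl group and the acetyl group, whose carbonyl carbon is its direct neighbour, and C8 is a bare methylene end. The two molecules join at both ends of the diazo unit to close the five-atom ring: C2-C4 forms between the diazo carbon and the substituted alkene carbon, and N1-C8 forms between the terminal nitrogen and the methylene end. C2-N5 drops to a single bond, and C4-C8 drops to a single bond. What is new in the product is a neutral ring with the formal charges on N5 and N1 gone: C2 and C4 are now directly bonded and each has four neighbours and no hydrogen, while C8 is a ring methylene bonded to N1.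

A card (a summary in numbers, counted over reactions of one class) of this reaction's class rests on 30 reactions that we have computed ourselves; each is, as drawn, a 1,3-dipolar cycloaddition of a diazo compound to an alkene; they all pair a diazo compound with 1,1-dicyanoethene, N-allylmaleimide, or a monosubstituted or 1,1-disubstituted alkene; where a reaction has more than one path, the card counts the one that bonds the substituted carbon of the alkene to the carbon end of the dipole. At ωB97M-V/def2-TZVP//B3LYP-D3(BJ)/def2-SVP in the gas phase, all energies are electronic; a barrier counts from the separated molecules. The card's barriers: median 14.1 kcal/mol; eight in ten from 9.1 kcal/mol to 20.5 kcal/mol. As an estimate for a member left out, the median of the others has a mean absolute error of 3.9 kcal/mol; for 30% of the members it lies within two kcal/mol. This reaction's own estimate, made without it, is 14.0 kcal/mol. The barrier that the calculation finds for this reaction is 19.5 kcal/mol. Among the card's barriers this one lies inside the span that holds eight of ten. The estimate came out 5.5 kcal/mol too low, a miss larger than the card's mean error of 3.9 kcal/mol. At the saddle point, for C2-C4 eight of ten of the card's reactions have 2.26 Å to 2.42 Å, the card estimates 2.32 Å, and the calculation gives 2.42 Å; for N1-C8 eight of ten of the card's reactions have 1.92 Å to 2.17 Å, the card estimates 2.10 Å, and the calculation gives 1.92 Å.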